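Student: How high is the barrier for this addition, and how far does that number shift from one level of theory to another?

Tutor: Start with the drawing: `Clc1ccc([CH:5]=[N+:1]=[N-:3])cc1.NC(=O)[CH:9]=[CH2:4]>>NC(=O)[C@H:9]1[C@H:5](c2ccc(Cl)cc2)[N:1]=[N:3][CH2:4]1`. On the left, C5 carries the chlorophenyl ring and one hydrogen. It is joined to N1, which is joined in turn to N3 at the end of the chain. N1 bears the formal positive charge and N3 the formal negative one. In the other molecule, C9 carries the amide group and stands in a double bond to C4, a methylene end. On the right, C5 is bonded to C9 and N3 is bonded to C4. C5-C9 and N3-C4 are the two new bonds, C5-N1 drops to a single bond, and C9-C4 drops to a single bond. The chlorophenyl ring and the amide group now stand on neighbouring atoms, C5 and C9.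

The step drawn here, read from left to right, is a 1,3-dipolar cycloaddition of a diazo compound to an alkene.

The saddle point and the minima on both sides were optimised at B3LYP-D3(BJ)/def2-SVP in the gas phase. At that saddle point the reacting atoms form a ring of five atoms, and the shape is s-cis: the oxygen of the carbonyl group on C9 lies on the same side of its bond to C9 as the double bond C9-C4. Every other level here is a single point on those structures. Two questions are open, then. What does each of these other levels do to the barrier? And where does the barrier itself stand at each of them?

Energies are given in electronic energy at B3LYP-D3(BJ)/def2-SVP in the gas phase, unless something else is named, and a barrier is counted from the separated molecules. The first pair of levels differs in basis set alone. Going from B3LYP-D3(BJ)/def2-SVP to M06-2X/6-311+G(d,p)//B3LYP-D3(BJ)/def2-SVP, in electronic energy in the gas phase, raises the barrier, counted from the separated molecules, by 3.0 kcal/mol. For the second member of the pair, going from B3LYP-D3(BJ)/def2-SVP to M06-2X/def2-TZVP//B3LYP-D3(BJ)/def2-SVP, in electronic energy in the gas phase, raises the barrier, counted from the separated molecules, by 5.5 kcal/mol. The next level keeps the basis set of the geometry's own level. Going from B3LYP-D3(BJ)/def2-SVP to PBE0-D3(BJ)/def2-SVP//B3LYP-D3(BJ)/def2-SVP, in electronic energy in the gas phase, moves the barrier, counted from the separated molecules, by 1.0 kcal/mol, which counts as about the same. That leaves one level to take. Going from B3LYP-D3(BJ)/def2-SVP to ωB97X-D/6-311+G(d,p)//B3LYP-D3(BJ)/def2-SVP, in electronic energy in the gas phase, raises the barrier, counted from the separated molecules, by 3.8 kcal/mol.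

Now for the barriers themselves, in the same order of levels. Keeping the structures of the saddle point and of the minima on both sides as B3LYP-D3(BJ)/def2-SVP gave them, the barrier in electronic energy above the separated molecules in the gas phase is 7.2 kcal/mol at B3LYP-D3(BJ)/def2-SVP, 10.2 kcal/mol at M06-2X/6-311+G(d,p), 12.7 kcal/mol at M06-2X/def2-TZVP, 6.2 kcal/mol at PBE0-D3(BJ)/def2-SVP and 11.0 kcal/mol at ωB97X-D/6-311+G(d,p).

Your question stops at the barrier, but each level also gives the energy of the whole step, from the two separate molecules on the left to the product on the right. The geometry's own level yields a reaction energy in electronic energy between the separate, relaxed molecules of the two sides at B3LYP-D3(BJ)/def2-SVP in the gas phase that comes to -30.9 kcal/mol. For the pair that differs in basis set alone, the calculation has a reaction energy in electronic energy between the separate, relaxed molecules of the two sides at M06-2X/6-311+G(d,p)//B3LYP-D3(BJ)/def2-SVP in the gas phase that comes to -35.8 kcal/mol, and next to it a reaction energy in electronic energy between the separate, relaxed molecules of the two sides at M06-2X/def2-TZVP//B3LYP-D3(BJ)/def2-SVP in the gas phase that comes to -32.6 kcal/mol. The remaining two levels give a reaction energy in electronic energy between the separate, relaxed molecules of the two sides at PBE0-D3(BJ)/def2-SVP//B3LYP-D3(BJ)/def2-SVP in the gas phase that comes to -39.4 kcal/mol, and then a reaction energy in electronic energy between the separate, relaxed molecules of the two sides at ωB97X-D/6-311+G(d,p)//B3LYP-D3(BJ)/def2-SVP in the gas phase that comes to -37.4 kcal/mol.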